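The forecaster could see the drawn structures, the list of bonds that change and the question asked; it could see no number of the calculation. The step as drawn is `C/[CH:3]=[N:4]\N.C[CH2:5][N:8]=[O:1]>>C[CH:3]([N:4](N)[N:8]=[O:1])[CH2:5]C`. Partner A is `C[CH2:5][N:8]=[O:1]`, which bears O1, C5 and N8, and partner B is `C/[CH:3]=[N:4]\N`, which bears C3 and N4. C3 carries a methyl group and N4 carries an amino group, while C5 is the methylene end of an ethyl group and N8 is drawn with a double bond to O1. C5-N8 breaks, and C5-C3 and N8-N4 form, while C3-N4 drops to a single bond. So the ethyl group leaves N8 and ends on C3, and N8 ends on N4.

How high should such a step be? The forecaster pictured a four-center exchange with a four-membered cyclic transition state. It reasoned that the carbon-nitrogen sigma bond would add across the carbon-nitrogen double bond in one concerted event. It argued that such an addition would be electronically disfavoured. It judged that a saturated carbon would be a poor migrating group. It thought the amino group on N4 and the methyl group on C3 would trim the barrier somewhat. The forecaster inferred a single figure for the barrier from these points.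

Where on the path should the transition state lie? The forecaster argued that the step would trade a carbon-nitrogen sigma bond and a carbon-nitrogen pi bond for a carbon-carbon sigma bond and a nitrogen-nitrogen bond. It judged that this trade should be roughly balanced, and it expected a transition state near the middle of the path.

What lengths should the forming bonds have there? The forecaster expected C5-C3 to be long in the four-center geometry, and it expected N8-N4 to be somewhat shorter. It reasoned that the lone pair on N4 would draw the two nitrogens together sooner.

Now the calculation, beginning with the carbon end of the ring. The optimised saddle point has C5-C3 at 2.20 Å at the transition state. The forecast of 2.20 Å for C5-C3 was exactly right, which counts as a hit.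

On the nitrogen side stands N8-N4 at 1.98 Å. The forecast of 2.05 Å for N8-N4 was 0.07 Å too long, which counts as a hit.

What of the bond that breaks? The path takes it from C5-N8 at 1.48 Å at the reactant end of the path to C5-N8 at 2.19 Å at the transition state. The new bonds end the path with C5-C3 at 1.53 Å at the product end of the path and N8-N4 at 1.32 Å. The motion across the saddle point comes with a single imaginary frequency of 529i cm-1. Of the stretching of the three forming and breaking bonds in the imaginary mode, C5-C3 makes up 60%.

How high is the climb to this structure? Barriers are counted from the separated molecules; unless something else is named they are given in electronic energy, in the gas phase, at ωB97M-V/def2-TZVP//B3LYP-D3(BJ)/def2-SVP. The method used for the geometry gives a barrier in electronic energy above the separated molecules at B3LYP-D3(BJ)/def2-SVP in the gas phase that comes to 45.4 kcal/mol. Split between the partners, the 40.5 kcal/mol of electronic energy to distort partner A, the 11.4 kcal/mol of electronic energy to distort partner B and the electronic interaction energy of -6.5 kcal/mol between them add up to the barrier of 45.4 kcal/mol in electronic energy above the separated molecules at B3LYP-D3(BJ)/def2-SVP in the gas phase. The electronic distortion energy of partner B at B3LYP-D3(BJ)/def2-SVP in the gas phase, 11.4 kcal/mol, is smaller than that of partner A, 40.5 kcal/mol. The figure for the climb in the convention of this text is a barrier in electronic energy above the separated molecules at ωB97M-V/def2-TZVP//B3LYP-D3(BJ)/def2-SVP in the gas phase that comes to 56.5 kcal/mol. The blind forecast of 48.0 kcal/mol for the barrier in electronic energy above the separated molecules at ωB97M-V/def2-TZVP//B3LYP-D3(BJ)/def2-SVP in the gas phase was 8.5 kcal/mol too low.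

Which way does electron density pass between the two molecules? The frontier orbitals come in here: the gap from the HOMO of partner A to the LUMO of partner B at B3LYP-D3(BJ)/def2-SVP, 6.5 eV, is larger than the gap from the HOMO of partner B to the LUMO of partner A at B3LYP-D3(BJ)/def2-SVP, 3.8 eV. For the rest of the account, by bond order is meant the Wiberg bond order in the IAO basis, by charge the IAO charge, at B3LYP-D3(BJ)/def2-SVP. Partner B has given up 0.10 e of charge at the transition state, and partner A has taken up 0.10 e of charge at the transition state.

How far has each bond come at the saddle point? For the two new bonds, the bond order of C5-C3 at the transition state, 0.41, and that of N8-N4, 0.41, are about the same. The bond that breaks shows a C5-N8 bond order of 0.36 at the transition state. The other two bonds on the list show a C3-N4 bond order of 1.28 and an N8-O1 bond order of 1.92.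

Measured against the whole change, C5-C3 stands at 41% of its change in bond order, and N8-N4 stands at 31% of its change in bond order. C5-N8 stands at 64% of its change in bond order. C5-N8 is further along than C5-C3 at the transition state, and C5-N8 is further along than N8-N4 at the transition state. Along the path the bonds change in one stage, and along the path C5-N8 changes before N8-N4. The three forming and breaking bonds have made 45% of their change in bond order on average at the transition state, which comes with a synchronicity of 0.80 at the transition state.

As to its place on the path, the blind forecast that the transition state would be central holds: the saddle point is central.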